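What happens when this alcohol meets this imine, and how high is the barrier between them?

Read the groups off the drawing: `[CH3:8][OH:3].C/[N:5]=[CH:1]/c1cccc(C#N)c1>>[CH2:8]=[O:3].C[NH:5][CH2:1]c1cccc(C#N)c1`. As drawn, from left to right, this step is an uncatalysed transfer of two hydrogens from an alcohol to an imine.

The alcohol is methanol, `[CH3:8][OH:3]`. Its carbon, C8, carries three hydrogens, among them H8, and its oxygen, O3, carries H3. Nothing else sits on either atom. The imine is `C/[N:5]=[CH:1]/c1cccc(C#N)c1`. Its carbon, C1, carries one hydrogen and an aryl group; its nitrogen, N5, carries a methyl group and no hydrogen. The aryl group is a benzene ring of six carbons with a cyano group in the meta position. None of the bonds of that ring, of the cyano group or of the methyl group stands among those that change. The left side of the arrow holds these two molecules and no catalyst.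

Now take the hydrogens one at a time. H3 starts on oxygen: the O3-H3 bond breaks, and the H3-N5 bond forms. H8 starts on carbon: the H8-C8 bond breaks, and the H8-C1 bond forms. Each hydrogen of the alcohol thus lands on one end of the imine's double bond, the one from oxygen on nitrogen and the one from carbon on carbon. Within methanol, C8-O3 rises to a double bond. Within the imine, C1-N5 drops to a single bond. No bond joins a heavy atom of methanol to a heavy atom of the imine on either side of the arrow.

The right side holds formaldehyde, `[CH2:8]=[O:3]`, whose C8 now bears two hydrogens, and the secondary amine `C[NH:5][CH2:1]c1cccc(C#N)c1`, whose N5 bears the former H3 and whose C1 bears the former H8 beside its original hydrogen.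

B3LYP-D3(BJ)/def2-SVP, gas phase, for energies, geometries and harmonic frequencies alike; in this class two molecules meet at the saddle point, and both barriers count from the separated molecules. The energy that vibrations keep at absolute zero, the zero-point energy, differs between starting point and saddle point: that difference is added. This reaction's barrier: 21.5 kcal/mol in electronic energy, 20.1 kcal/mol with zero-point energy; the correction is -1.4 kcal/mol. In the 76 reactions counted for this class the median correction is -1.3 kcal/mol, four in five from -2.0 kcal/mol to -0.7 kcal/mol. A margin of 0.7 kcal/mol around the electronic barrier less 1.3 kcal/mol took in at least four in five of these reactions: keep it for a further reaction. 21.5 kcal/mol less 1.3 kcal/mol leaves 20.2 kcal/mol; computed: 20.1 kcal/mol; the gap, 0.1 kcal/mol, lies inside the margin. With the geometries unchanged, a better level, ωB97M-V/def2-TZVP, gives this step an electronic barrier of 31.8 kcal/mol.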